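Two methyl groups, an ethyl group and a nitrogen sit on one carbon in this step, `C[CH2:2][C:9](C)(C)[NH:4][CH2:8]O>>C[C-:9](C)/[NH+:4]=[CH:8]\O.C[CH3:2]`. Steps of two public data sets, computed anew, with the same pattern of forming, breaking and order-changing bonds between the same elements make up its class. The reactant is a secondary amine. Its nitrogen, N4, carries one hydrogen and two carbon groups. One of these groups is built on C9, a quaternary carbon with no hydrogen of its own: C9 holds the two methyl groups and the ethyl group, whose methylene carbon is C2. Beyond its bond to C9, C2 carries two hydrogens and a methyl group. The other group on N4 is C8, a methylene carbon that also bears a hydroxyl group, which puts nitrogen and oxygen on the same carbon. Of the two hydrogens on C8, the one that takes part is named H8.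

One bond forms and two break. The C9-C2 bond breaks, and the ethyl group leaves the carbon that holds the two methyl groups. The C8-H8 bond breaks as well, and the C2-H8 bond forms, so H8 passes from C8 to C2 in the same step.

Two molecules come out. The ethyl group and H8 make up ethane, `C[CH3:2]`, in which C2 now bears its methyl group and three hydrogens. The other product, `C[C-:9](C)/[NH+:4]=[CH:8]\O`, is new in its charges and in one drawn double bond. C9 keeps its two methyl groups and now carries a formal negative charge. N4 keeps its hydrogen and now carries a formal positive charge. The carbon that keeps the hydroxyl group is drawn doubly bonded to the nitrogen.

Both barriers are electronic energies in the gas phase, counted from the minimum at the reactant end of the path, on geometries from B3LYP-D3(BJ)/def2-SVP. The barrier of this step: 87.0 kcal/mol at M06-2X/def2-TZVP; 87.4 kcal/mol at ωB97M-V/def2-TZVP; the move, +0.4 kcal/mol. Of its class 79 steps are computed alike: for them that move has a median of +0.4 kcal/mol, and eight of ten lie between -0.1 kcal/mol and +0.8 kcal/mol: this step lies inside that span. The class's median move, +0.4 kcal/mol, is small: what counts on a next step of this class computed alike is the allowance: the barrier at M06-2X/def2-TZVP with the median added came within 0.5 kcal/mol of the barrier at ωB97M-V/def2-TZVP in eight of ten or more of these steps. For this step too the sum came within the allowance: 87.4 kcal/mol, 0.0 kcal/mol from its barrier at ωB97M-V/def2-TZVP; with nothing added the two barriers lie 0.4 kcal/mol apart; this step is one of the 79 steps counted.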